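At the reactant end of the path, before any bond has started to change, the two molecules stand as drawn on the left of this reaction: `Fc1ccccc1[C:6]#[N+:1][S-:5].C/[CH:8]=[CH:3]\C=O>>C[C@@H:8]1[C:6](c2ccccc2F)=[N:1][S:5][C@@H:3]1C=O`.

The step drawn here, read from left to right, is a 1,3-dipolar cycloaddition of a nitrile sulfide to an alkene.

Which molecule brings the sulfur? It is the nitrile sulfide `Fc1ccccc1[C:6]#[N+:1][S-:5]`. Its reacting chain runs through C6, N1 and S5. C6 is joined to N1 by a triple bond. N1 carries the formal positive charge, and S5 carries the formal negative charge and bears no further group.

What sits on C6? C6 bears a phenyl ring and no hydrogen. That ring carries a fluorine atom on the ortho carbon, next to the ring carbon bonded to C6.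

Which molecule brings the carbon-carbon double bond? It is the alkene `C/[CH:8]=[CH:3]\C=O`, an unsaturated aldehyde with four carbon atoms. The double bond joins C8 and C3. C8 bears a methyl group and one hydrogen. C3 bears a formyl group and one hydrogen, so the carbonyl carbon is bonded directly to C3. As drawn, the methyl group and the formyl group stand cis across the double bond.

Which bonds form, and between which atoms? Two bonds form. C6-C8 forms between the nitrile carbon and the alkene carbon that bears the methyl group. S5-C3 forms between the sulfur and the alkene carbon that bears the formyl group. As drawn, no bond breaks in this step.

Which bonds change their order? C8-C3 drops to a single bond. C6-N1 is drawn as a triple bond on the left and as a double bond on the right.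

What stands at the far end of the path? The product is `C[C@@H:8]1[C:6](c2ccccc2F)=[N:1][S:5][C@@H:3]1C=O`. It holds a five-membered ring. Round that ring come C6, N1, S5, C3 and C8. The drawn product carries no formal charges. C6 keeps the fluorinated phenyl ring and is now bonded to N1 and C8. S5 is bonded to N1 and C3. C8 keeps its methyl group, C3 keeps its formyl group, and each of these two carbons keeps its hydrogen and is drawn as a stereocentre.

At B3LYP-D3(BJ)/def2-SVP in the gas phase: electronic energies, counted from the complex of the two partners; a bond's progress is the share made of its change in Wiberg bond order between the path's two ends. This step's barrier is 13.0 kcal/mol and its reaction energy -28.2 kcal/mol. The saddle point in numbers: C6-C8 2.18 Å (bond order 0.32) and S5-C3 2.76 Å (bond order 0.21). On the mean the two forming bonds have come 28% of their way at the saddle point; the 410 steps of its class computed alike show a median of 27%, eight of ten between 22% and 32%: this step lies inside that span. Halved at the median of their reaction energies, -33.6 kcal/mol, these steps show a median of 26% at the saddle points of the more downhill half and of 29% in the other half: in this class the bonds have come less far at the saddle points of the more downhill steps; this step is of the less downhill half. Three classes, computed alike and ordered by their median reaction energies, each with that median and, behind it, the median of how far the bonds have come at its saddle points: this step's class, 410 steps: -33.6 kcal/mol, 27%; a [2+2] cycloaddition of a ketene with a carbonyl compound to a beta-lactone, 342 steps: -30.7 kcal/mol, 34%; a loss of carbon monoxide from a furan-2,3-dione to an alpha-oxoketene, 158 steps: +18.8 kcal/mol, 69%. In this step's class the bonds have come within 5 points of the class's median in eight of ten or more of the steps: so much to allow for on a next step of the class; less far the more downhill that next step is. On the same geometries the more reliable ωB97M-V/def2-TZVP gives this step a reaction energy of -40.3 kcal/mol. At ωB97M-V/def2-TZVP the median reaction energy for this step's class would be about -44 kcal/mol in place of -33.6 kcal/mol.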